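`CC[C:1]#[N+:4][CH2-:9].C[CH:2]=[O:5]`

Student: What happens to this reaction when C2 carries a methyl group in place of a hydrogen?

Tutor: Start with the bonds that have to be made and broken, and read them off the methyl member, `CC[C:1]#[N+:4][CH2-:9].C[CH:2]=[O:5]>>CC[C:1]1=[N:4][CH2:9][O:5][C@H:2]1C`. C1-C2 forms, C9-O5 forms, C1-N4 drops from a triple to a double bond, and C2-O5 drops to a single bond. No bond breaks outright in the drawing. The hydrogen member carries the same labels, `CC[C:1]#[N+:4][CH2-:9].[CH2:2]=[O:5]>>CC[C:1]1=[N:4][CH2:9][O:5][CH2:2]1`. Both members share one partner, `[CH2-][N+]#CCC`, and differ in the second molecule: `CC=O` for the methyl member and `C=O` for the hydrogen member. Each product holds a five-membered ring.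

Now look at where the change sits. The methyl group stands on C2. That atom belongs to the new bond C1-C2, and it is also one end of C2-O5. The other new bond, C9-O5, reaches the neighbour of C2.

That leaves several things open. How high is the barrier in each member? How far has each new bond come at the transition state? What charge sits on C2 there? Where does each step end?

Take the barrier. Unless something else is named, an energy here is an electronic energy at ωB97M-V/def2-TZVP on geometries from B3LYP-D3(BJ)/def2-SVP in the gas phase, and a barrier is counted from the separated molecules. In the calculation, from the hydrogen member to the methyl member the barrier in electronic energy above the separated molecules at ωB97M-V/def2-TZVP//B3LYP-D3(BJ)/def2-SVP in the gas phase goes up by 3.9 kcal/mol, from -3.3 kcal/mol to 0.6 kcal/mol.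

Now go through the two transition states one bond at a time. The bond orders are of Wiberg's kind, in the IAO basis and the charges are IAO charges, at B3LYP-D3(BJ)/def2-SVP. The methyl group stands on C2, and the bond to ask about next is C1-C2. How far has it come in each member? The share of its change in bond order that C1-C2 has made at the transition state of the methyl member, 37%, is larger than that at the transition state of the hydrogen member, 28%. Within the methyl member, compare the two new bonds: C1-C2 is further along than C9-O5 at the transition state of the methyl member.

Then comes C9-O5, along with the charges on C1 and C9. The two members are about the same in the share of its change in bond order that C9-O5 has made, the charge on C1 and the charge on C9, all at the transition state.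

The atom that carries the change is C2. What charge sits on it at the transition state? The charge on C2 at the transition state of the hydrogen member, 0.07 e, is more negative than that at the transition state of the methyl member, 0.20 e. At the other end of C2-O5, the calculation has -0.50 e on O5 at the transition state of the methyl member and -0.48 e on O5 at the transition state of the hydrogen member.

Where on the path do these structures stand? The transition state is early in both members.

And where does the step end? Both members arrive at their ring, and the reaction energy in electronic energy between the separate, relaxed molecules of the two sides at ωB97M-V/def2-TZVP//B3LYP-D3(BJ)/def2-SVP in the gas phase for the hydrogen member, -68.0 kcal/mol, is lower than that for the methyl member, -63.1 kcal/mol.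

Turning to the method that gave the geometries, the barrier in electronic energy above the separated molecules at B3LYP-D3(BJ)/def2-SVP in the gas phase for the methyl member, -1.1 kcal/mol, is higher than that for the hydrogen member, -5.1 kcal/mol.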